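`Clc1ccccc1[C:2](=[CH2:4])[N-:1][N+:5]#[C:9]c1ccccc1`

An ortho-chlorophenyl group sits on C2 and a plain phenyl group on C9 in the reaction as drawn: `Clc1ccccc1[C:2](=[CH2:4])[N-:1][N+:5]#[C:9]c1ccccc1>>Clc1ccccc1[C:2]1=[N:1][N:5]=[C:9](c2ccccc2)[CH2:4]1`. As drawn, from left to right, this step is a 1,5-electrocyclisation of an N-vinyl nitrile imine. Read the reactant along its chain of five atoms. C4 is a methylene end with two hydrogens, joined by a double bond to C2. C2 carries no hydrogen: its three neighbours are C4, N1 and the aryl ring, whose chlorine stands on the ring carbon next to the one bonded to C2. N1 bears the negative formal charge and has two neighbours, C2 and N5. N5 bears the positive formal charge and is drawn with a triple bond to C9. C9 has the phenyl ring as its other neighbour and carries no hydrogen either. The two formal charges cancel, so the molecule is neutral overall. The two ends of the chain, C4 and C9, are the atoms that meet. C9-C4 forms, and this new bond closes the chain. N1-C2 rises to a double bond. C2-C4 drops to a single bond. C9-N5 is drawn triple on the left and double on the right. No hydrogen moves, and the two aryl rings and the chlorine stay as drawn. What is new in the product is a five-membered ring with its two nitrogens bonded to each other, and the formal charges are gone: C2 and C9 each keep their aryl group on a carbon-nitrogen double bond, and C4 is a ring methylene between them. The geometries come from B3LYP-D3(BJ)/def2-SVP; the barriers, electronic energies in the gas phase, count from the reactant at its lowest located minimum. This step's barrier is 17.2 kcal/mol at M06-2X/def2-TZVP and 12.2 kcal/mol at ωB97M-V/def2-TZVP: it moves by -5.0 kcal/mol. Of its class 52 steps are computed alike: for them that move has a median of -4.8 kcal/mol, and eight of ten lie between -5.1 kcal/mol and -3.7 kcal/mol: this step lies inside that span. A next step of this class computed alike: its barrier at M06-2X/def2-TZVP plus the class's median, give or take 1.1 kcal/mol, is what to expect at ωB97M-V/def2-TZVP: it held in eight of ten or more of these steps. This step's own sum, 12.4 kcal/mol, misses its barrier at ωB97M-V/def2-TZVP by 0.2 kcal/mol: within the allowance; with nothing added the two barriers lie 5.0 kcal/mol apart; this step is itself among the 52 steps counted.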